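The bonds to be made and broken are read off the drawn reaction: `c12ccccc1-c1c(c3c(nc1CCC2)cccc3)/[NH+:9]=[C:8](\C)c1ccc(F)cc1.[cH:5]1[c:6]([nH:4]cc1)C.c1ccc(cc1)OP([O-])(Oc1ccccc1)=O>>c1c([C@@:8]([C@H:5]2[C:6](C)=[NH+:4]C=C2)([NH:9]c2c3c(cccc3)nc3c2-c2ccccc2CCC3)C)ccc(c1)F.c1ccccc1OP(Oc1ccccc1)([O-])=O`. The drawing shows an addition of an indole or pyrrole to an iminium ion, with a phosphate beside both. C8-C5 forms, and no bond is drawn as breaking. C8-N9 turns into a single bond, C5-C6 becomes single, and C6-N4 turns into a double bond. In the substrate, C8 carries a methyl group, a fluorophenyl group and N9, and N9 carries one hydrogen and a fused polycyclic ring system. In the pyrrole, C5 carries a hydrogen and stands next to C6, which bears the methyl group, and N4 carries a hydrogen. The formal positive charge stands on N9 in the substrate and on N4 in the product. C8 and C5 are both drawn as stereocentres in the product. The diphenyl phosphate is drawn unchanged on both sides.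

How far has C8-C5 formed at the saddle point, and how far have the other three bonds changed there? For the saddle point, GFN2-xTB gave the Wiberg bond orders. The computed structure shows C8-C5 measuring 1.92 Å at the saddle point and C8-C5 with a bond order of 0.50. On the substrate side it has C8-N9 with a bond order of 1.23. Within the pyrrole ring it has C5-C6 with a bond order of 1.19 and C6-N4 with a bond order of 1.45. The new bond in the product stands beside this, with C8-C5 measuring 1.61 Å at the product end.

How high is the climb, and where does the step finish? For the energies, counting starts at the reactant-side minimum, in gas-phase electronic energy, unless noted; at the reactant end the molecules lie together as a single complex. The energies and geometries were taken from a neural network potential, OrbMol v2. The calculation yields a 25.2 kcal/mol barrier. The balance of the step is a reaction energy that comes to 21.2 kcal/mol between the path's two minima, where the products lie together as an ion pair. The barrier is that of a single starting conformer. The potential was fitted to ωB97M-V in def2-TZVPD. To agree with DFT on like steps, the energy of the saddle point was raised by four tenths of a kcal/mol.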